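A forecaster would have the drawn structures to go on, along with the bonds that change, the level, the medium and the question asked, and would have no number of the calculation. The reaction as drawn is `CC[C:7]#[N+:5][O-:2].CC[C:4]#[C:9]C>>CC[c:7]1[n:5][o:2][c:9](C)[c:4]1CC`. The step drawn here, read from left to right, is a 1,3-dipolar cycloaddition of a nitrile oxide to an alkyne. Partner A is `CC[C:7]#[N+:5][O-:2]`, which bears O2, N5 and C7, and partner B is `C[C:9]#[C:4]CC`, which bears C4 and C9. In partner A, C7 carries an ethyl group and is triply bonded to N5, which bears a formal positive charge; N5 is bonded to O2, which bears a formal negative charge. In partner B, a triple bond joins C4, which carries an ethyl group, to C9, which carries a methyl group. Two bonds form, C7-C4 and O2-C9, and the ring that closes has five atoms: C7, N5, O2, C9 and C4. In the drawn product this ring bears ethyl groups on C7 and C4 and a methyl group on C9.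

The forecaster reasoned that the product ring would lie far downhill of the two partners. The forecaster concluded that the transition state should come early on the path, with both forming bonds still long. The forecaster expected the carbon end C7 to bond somewhat ahead of the oxygen end O2, and it expected O2-C9 to be the longer of the two bonds at the transition state. Ethyl on C4 and methyl on C9 should differ only subtly, and the forecaster reasoned that the electronic bias would be weak. The forecaster concluded that the two lengths should differ moderately.

For the barrier, the forecaster expected a step that would not be fast. Bending a linear alkyne in its plane should be expensive, and the dipole should also have to bend at N5. The forecaster expected the ethyl groups on C7 and C4 to repel each other as well. Bringing two molecules together should add an entropic penalty in free energy on top of the electronic barrier. From these contributions the forecaster inferred one figure for the barrier in free energy.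

For the energies, the level is M06-2X/def2-TZVP//B3LYP-D3(BJ)/def2-SVP in the gas phase, the energies are given in free energy (harmonic, 1 M) and a barrier is counted from the separated molecules, unless something else is named. Between the two ends of the step lies a reaction energy of -59.3 kcal/mol between the separate, relaxed molecules of the two sides, in free energy (harmonic, 1 M) at M06-2X/def2-TZVP//B3LYP-D3(BJ)/def2-SVP in the gas phase. Along the path the bonds change in one stage. Reaching the saddle point takes 17.6 kcal/mol of electronic energy to distort partner A into its transition-state shape at B3LYP-D3(BJ)/def2-SVP in the gas phase. It also takes 8.2 kcal/mol of electronic energy to distort partner B into its transition-state shape at B3LYP-D3(BJ)/def2-SVP in the gas phase. Against these two costs stands an electronic interaction energy of -13.2 kcal/mol between the two distorted partners at the transition state at B3LYP-D3(BJ)/def2-SVP in the gas phase. The 17.6 kcal/mol of electronic energy to distort partner A, the 8.2 kcal/mol of electronic energy to distort partner B and the electronic interaction energy of -13.2 kcal/mol between them add up to the barrier of 12.6 kcal/mol in electronic energy above the separated molecules at B3LYP-D3(BJ)/def2-SVP in the gas phase. The climb in free energy comes out as a 32.8 kcal/mol barrier above the separated molecules, in free energy (harmonic, 1 M) at M06-2X/def2-TZVP//B3LYP-D3(BJ)/def2-SVP in the gas phase. The blind forecast of 27.0 kcal/mol for the barrier in free energy (harmonic, 1 M) above the separated molecules at M06-2X/def2-TZVP//B3LYP-D3(BJ)/def2-SVP in the gas phase came out 5.8 kcal/mol too low.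

Of the two frontier-orbital pairings between the partners, the gap from the HOMO of partner A to the LUMO of partner B at B3LYP-D3(BJ)/def2-SVP, 8.0 eV, is larger than the gap from the HOMO of partner B to the LUMO of partner A at B3LYP-D3(BJ)/def2-SVP, 7.3 eV.

The geometry of the saddle point comes next, beginning with the carbon-carbon contact. The optimised structure has C7-C4 at 2.25 Å at the transition state. The forecast of 2.22 Å for C7-C4 came out 0.03 Å too short, which counts as a hit. On the oxygen side it has O2-C9 at 2.35 Å. The forecast of 2.42 Å for O2-C9 came out 0.07 Å too long, which counts as a hit. The finished ring has C7-C4 at 1.44 Å at the product end of the path and O2-C9 at 1.35 Å.

By bond order is meant the Wiberg bond order in the IAO basis, by charge the IAO charge, at B3LYP-D3(BJ)/def2-SVP. The saddle point has C7-C4 with a bond order of 0.26 at the transition state and O2-C9 with a bond order of 0.19. Within the partners it has N5-O2 with a bond order of 1.40, C7-N5 with a bond order of 2.13 and C4-C9 with a bond order of 2.53. C7-C4 has covered 21% of the way to its product bond order, and O2-C9 has covered 16% of the way to its product bond order. The two forming bonds have made 19% of their change in bond order on average. The blind forecast that the transition state would be early holds: the saddle point is early.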